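Two molecules stand on the reactant side, an N-methyl formamide and a formamide oxime that carries an amino group and a hydroxyl group: `C[NH:7][CH:1]=O.N/[CH:8]=[N:4]\O>>C[NH:7][N:4](O)[CH:8](N)[CH:1]=O`. As drawn, C1-C8 forms, N7-N4 forms and N7-C1 breaks, and the reacting atoms make a ring of four atoms at the transition state.

For the start of the computed path, where the path begins, the two partners lie side by side in one complex.

Reactant end of the path, transition state, product end: in that order, the labelled atoms' IAO charges, at B3LYP-D3(BJ)/def2-SVP, in e: C1 0.30, 0.26, 0.26; N7 -0.32, -0.26, -0.32; N4 -0.22, -0.04, -0.07; C8 0.11, 0.02, 0.06.

N4 is the oxime nitrogen, the atom that bears the hydroxyl group and is drawn with a double bond to the carbon of the amino group. In the calculation, on the way to the transition state N4 has become more positive by 0.18 e: the largest such shift among the labelled atoms.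

By the transition state the larger part of the shift in charge on the labelled atoms has taken place.

Again reactant end, transition state, product end of the path: the Wiberg orders (IAO basis, at B3LYP-D3(BJ)/def2-SVP) of the bonds that change: C1-C8 0.00, 0.76, 0.93; N7-N4 0.00, 0.48, 0.97; N7-C1 1.27, 0.76, 0.03; C8-N4 1.73, 1.01, 0.93.

C1 is the formyl carbon and C8 the oxime carbon, and N7 is the nitrogen that holds the methyl group. For these atoms the computed orders show that of the bonds that form or break, C1-C8, which forms, has come furthest at the transition state, 82% of its change in bond order, and N7-C1, which breaks, least, 41%.

In the mode that belongs to the single imaginary frequency of 495i cm-1 at the transition state, N7-N4 has the largest share of the stretching of the three forming and breaking bonds: 65%.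

Two of the changing bonds end at N4, one to the methylated nitrogen and one to the oxime carbon. The Wiberg orders of an atom's own changing bonds, summed at the reactant end of the path, then at the transition state, then at the product end: N4 (N7-N4 and C8-N4): 1.73, 1.49, 1.90, with its lowest value at the transition state.

For the insertion of the oxime carbon and nitrogen into the amide bond the calculation gives a barrier of 87.1 kcal/mol in electronic energy above the separated molecules at ωB97M-V/def2-TZVP//B3LYP-D3(BJ)/def2-SVP in the gas phase.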